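A: What barrier does this step have, `CC(O)[CH:7]=[CH2:3].C[C:4](=O)[OH:2]>>CC(O)[CH:7]([OH:2])[CH2:3][C:4](C)=O`, and how much does the number depend on the level of theory?

B: Two bonds have to form, C3-C4 and C7-O2, and one has to break, C4-O2. C7-C3 drops to a single bond. Now look at where those atoms sit. In the alcohol, C7 and C3 are the two carbons of the double bond, with C3 as the methylene end. In the acid, C4 is the carbonyl carbon and O2 is the oxygen of its hydroxyl group. So the carbon-oxygen single bond of the acid is split across the double bond: O2 ends up on C7 and C4 ends up on C3. The product carries a new hydroxyl group on C7 and a ketone whose carbonyl carbon is C4.

The calculation locates a saddle point for this change, and there the reacting atoms C3, C4, O2 and C7 form a ring of four atoms. That saddle point and the minima on both sides were optimised at B3LYP-D3(BJ)/def2-SVP, and every other level in this answer is a single point on those geometries.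

Your question now splits in two. How high is the barrier at the level of the geometries? And what does each of the other levels give for this saddle point? What follows is electronic energy at B3LYP-D3(BJ)/def2-SVP in the gas phase wherever nothing else is named, with each barrier counted from the separated molecules.

The optimised saddle point has a barrier in electronic energy above the separated molecules at B3LYP-D3(BJ)/def2-SVP in the gas phase that comes to 50.3 kcal/mol.

Let us take the other levels one at a time, beginning with the level that keeps the basis set and leaves out the dispersion term. Its single point gives a barrier in electronic energy above the separated molecules at B3LYP/def2-SVP//B3LYP-D3(BJ)/def2-SVP in the gas phase that comes to 56.9 kcal/mol.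

Now both the functional and the basis set change. The next single point brings a barrier in electronic energy above the separated molecules at M06-2X/def2-TZVP//B3LYP-D3(BJ)/def2-SVP in the gas phase that comes to 58.5 kcal/mol.

On that basis set, one further functional remains. The third single point yields a barrier in electronic energy above the separated molecules at ωB97M-V/def2-TZVP//B3LYP-D3(BJ)/def2-SVP in the gas phase that comes to 56.1 kcal/mol.

Those are the barriers themselves. How far does each stand from the level of the geometries? We keep the same order, starting with the dispersion term. At B3LYP-D3(BJ)/def2-SVP, in electronic energy, the D3(BJ) dispersion term lowers the barrier, counted from the separated molecules, by 6.6 kcal/mol.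

For the second single point, set against B3LYP-D3(BJ)/def2-SVP, M06-2X/def2-TZVP//B3LYP-D3(BJ)/def2-SVP raises the barrier, counted from the separated molecules, by 8.3 kcal/mol, both in electronic energy in the gas phase.

And for the third single point, set against B3LYP-D3(BJ)/def2-SVP, ωB97M-V/def2-TZVP//B3LYP-D3(BJ)/def2-SVP raises the barrier, counted from the separated molecules, by 5.8 kcal/mol, both in electronic energy in the gas phase.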